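A: Read the groups off `c1(ccc2cc(N(C)C)ccc2c1)C([C:9](=[CH2:5])CSc1ccccc1)=O.F[C:7](F)F>>c1ccccc1SC[C:9](C(c1cc2ccc(N(C)C)cc2cc1)=O)[CH2:5][C:7](F)(F)F`. C9 carries the carbonyl group, which joins it to the naphthalene ring with its dimethylamino group, and a methylene bearing the phenylthio group. C5 is the bare methylene end of the alkene, and C7 is the carbon of the trifluoromethyl radical.

B: Which bonds change?

A: C5-C7 forms, and C5-C9 falls to a single bond. The step is an attack of a carbon radical at the methylene end of an alkene that bears a carbonyl group.

B: What would one expect from these structures?

A: The forecaster reasoned that the trifluoromethyl radical is highly reactive and strongly electrophilic. It expected attack at the terminal carbon to be strongly exothermic. The forecaster judged that the acyl group should slightly weaken the polar match, and that the dimethylamino donor should partly offset this. It reasoned that the carbonyl group should stabilise the radical left on C9, and that this should lower the barrier. The forecaster expected an early transition state with a long forming bond.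

B: And the free energy?

A: The forecaster thought that tightening soft modes should put the free energy barrier slightly above the electronic one.

B: Then the transition state. How long is the forming bond?

A: The saddle point shows C5-C7 at 2.59 Å in the transition state. The forecast of 2.35 Å for C5-C7 proved 0.24 Å too short.

B: And the alkene bond?

A: The computation yields C5-C9 of length 1.33 Å at the reactant end and C5-C9 measuring 1.34 Å at the saddle point. Next come C5-C7 measuring 1.52 Å at the path's product end and C5-C9 measuring 1.49 Å in the path's last minimum.

B: How high does the barrier lie?

A: Barriers start from the complex of both partners, in gas-phase free energy (Grimme's treatment of low modes, 1 atm and 298 K). Behind energies and coordinates stands a neural network potential, OrbMol v2. The calculation returns a 1.7 kcal/mol barrier. The blind guess of 4.0 kcal/mol for the barrier turned out 2.3 kcal/mol too high. The start is one located arrangement of the partners, in one conformer, which need not be the lowest.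

B: And the energy of the whole step?

A: The step comes out with a reaction energy of -43.7 kcal/mol, from one end of the path to the other. The potential mimics ωB97M-V/def2-TZVPD.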